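How close can somebody get to the barrier and the transition state of this step from the structures alone?

Let us begin with what the forecaster could see, and what not. It could see the structures, the bonds that change, the level of theory and the medium; it could see no number of the calculation. So put yourself in its place and look at the drawing. The step as drawn is `C[C:1](C)=[O+:3][O-:8].COC(C[OH:6])OC>>COC(C[O:6][C:1](C)(C)[O:3][OH:8])OC`. The step drawn here, read from left to right, is a gas-phase addition of the O-H bond of a single water or alcohol molecule across a carbonyl oxide. Partner A is `C[C:1](C)=[O+:3][O-:8]`, which bears C1, O3 and O8, and partner B is `COC(C[OH:6])OC`, which bears H6 and O6.

Read partner A off the drawing: C1 carries two methyl groups and a double bond to O3, and O3 carries O8. O3 has a formal positive charge and O8 a formal negative one. In partner B, O6 carries H6 and sits on a methylene carbon, and that carbon is joined to a carbon with two methoxy groups. Now the changes: C1-O6 forms, O8-H6 forms and O6-H6 breaks. The double bond C1-O3 drops to a single bond.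

Here is how the forecaster went on from there. The forecaster reasoned that O6 would add to C1 while H6 would pass to O8 in one cyclic transition state. The forecaster judged C1 to be electron poor and O8 to be strongly basic. It concluded that the encounter would be well matched and the barrier low. The forecaster expected the two methyl groups on C1 to raise the barrier a little. It reasoned that the cost of bringing two molecules together would dominate the free-energy barrier. The forecaster pictured the addition at C1 running ahead of the proton transfer. It expected C1-O6 to be still long at the transition state and O6-H6 to have only begun to stretch. The forecaster concluded that the transition state would sit on the early side.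

Now let us turn to the calculation, and to the geometry. The optimised saddle point has a single imaginary frequency of 749i cm-1, and along the path the bonds change in one stage. Start with the carbon-oxygen bond that forms. The path ends with C1-O6 at 1.42 Å at the product end of the path, and the saddle point has C1-O6 at 2.07 Å at the transition state. The forecast of 1.95 Å for C1-O6 came out 0.12 Å too short, which counts as a hit.

Next comes the bond that breaks. The path opens with O6-H6 at 0.99 Å at the reactant end of the path, and the saddle point has O6-H6 at 1.15 Å at the transition state. The forecast of 1.08 Å for O6-H6 came out 0.07 Å too short, which counts as a hit. The remaining bond belongs to the receiving oxygen. The saddle point places H6 with O8-H6 at 1.30 Å, and the path ends with O8-H6 at 0.97 Å at the product end of the path.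

Lengths are one measure, and bond orders are another. The charges are IAO charges and the bond orders are of Wiberg's kind, in the IAO basis, at B3LYP-D3(BJ)/def2-SVP. With that settled, ask how far each bond has come. The saddle point has C1-O6 with a bond order of 0.30 at the transition state, O8-H6 with a bond order of 0.38 and O6-H6 with a bond order of 0.50. By these bond orders, the forecast that the addition at C1 would run ahead of the proton transfer does not hold. The bond drawn double in partner A stands as C1-O3 with a bond order of 1.33. Now look at the moving hydrogen: along the path O8-H6 and O6-H6 change together, and at the transition state, O8-H6 and O6-H6 are about equally far along. In the motion across the saddle point, of the stretching of the three forming and breaking bonds in the imaginary mode, O8-H6 makes up 55%. The three forming and breaking bonds have made 32% of their change in bond order on average at the transition state. As to the look of the saddle point, the blind forecast that the transition state would be early holds: this is an early transition state.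

That leaves the energy. Unless something else is named, an energy here is a free energy (harmonic, 1 M) at B3LYP-D3(BJ)/def2-TZVP on geometries from B3LYP-D3(BJ)/def2-SVP in the gas phase, and a barrier is counted from the separated molecules. The step as a whole has a reaction energy in free energy (harmonic, 1 M) between the separate, relaxed molecules of the two sides at B3LYP-D3(BJ)/def2-TZVP//B3LYP-D3(BJ)/def2-SVP in the gas phase that comes to -23.4 kcal/mol. Reaching the saddle point asks for distortion of both partners, and the electronic distortion energy of partner B at B3LYP-D3(BJ)/def2-SVP in the gas phase, 18.6 kcal/mol, is larger than that of partner A, 16.9 kcal/mol. Set against that stands an electronic interaction energy of -43.6 kcal/mol between the two distorted partners at the transition state at B3LYP-D3(BJ)/def2-SVP in the gas phase. Last comes the height of the climb itself: on the geometries optimised at B3LYP-D3(BJ)/def2-SVP, the saddle point's and those of the minima on both sides, the barrier in free energy (harmonic, 1 M) above the separated molecules in the gas phase comes to 2.4 kcal/mol at B3LYP-D3(BJ)/def2-SVP, 2.3 kcal/mol at PBE0-D3(BJ)/def2-SVP, 6.9 kcal/mol at ωB97M-V/def2-TZVP, 10.8 kcal/mol at ωB97X-D/def2-TZVP and 9.2 kcal/mol at B3LYP-D3(BJ)/def2-TZVP. The blind forecast of 8.0 kcal/mol for the barrier in free energy (harmonic, 1 M) above the separated molecules at B3LYP-D3(BJ)/def2-TZVP//B3LYP-D3(BJ)/def2-SVP in the gas phase came out 1.2 kcal/mol too low, which counts as a hit. With the geometries unchanged, a better level, ωB97M-V/def2-TZVP, gives this step a reaction energy of -30.7 kcal/mol in free energy.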